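What happens to the atoms of this boron adduct when its hydrogen shifts, and how high is the barrier?

Start with the groups on the reacting atoms in the step as drawn: `CC(C)(c1ccc(C#N)cc1)[CH:9]=[O+:6][BH3-:4]>>CC(C)(c1ccc(C#N)cc1)[CH2:9][O:6][BH2:4]`. The step drawn here, read from left to right, is a hydride shift from boron to carbon in the Lewis adduct of a borane and a carbonyl compound.

Let us take the reactant apart patiently. C9 is the aldehyde carbon, and it carries one hydrogen of its own. Its carbon neighbour is a quaternary centre bearing two methyl groups and a benzene ring, and that ring has a cyano group at the position opposite the quaternary centre. C9 is joined to O6 by a double bond. O6 bears a formal positive charge and is bonded on its other side to B4. B4 bears a formal negative charge and three hydrogens, and H4 is the one of the three that reacts. The two formal charges sit on neighbouring atoms, and the molecule as a whole is neutral. B4 and C9 are both bonded to O6: H4 passes between two atoms that share a neighbour. The methyl groups, the benzene ring and the cyano group are drawn unchanged on both sides of the arrow.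

Now the changes, bond by bond. B4-H4 breaks. H4-C9 forms. C9-O6 drops to a single bond.

In the product, C9 is a methylene carbon bearing the former H4 beside its original hydrogen, O6 bears two single bonds, one to C9 and one to B4, and B4 bears two hydrogens. Both formal charges are gone.

Barriers from the reactant at its lowest located minimum, in electronic energy, in the gas phase, on geometries optimised at B3LYP-D3(BJ)/def2-SVP. At B3LYP/def2-SVP this step's barrier is 15.7 kcal/mol, at B3LYP-D3(BJ)/def2-SVP 14.8 kcal/mol: a move by -0.9 kcal/mol. The 120 steps of its class computed alike show -1.0 kcal/mol in the median for that change, eight of ten between -1.9 kcal/mol and -0.5 kcal/mol: this step lies inside that span. What to allow for on a next step of this class computed alike: 0.9 kcal/mol around the barrier at B3LYP/def2-SVP with the class's median added, as in eight of ten or more of these steps. On this step itself 15.7 kcal/mol with the median added gives 14.7 kcal/mol, 0.1 kcal/mol from the 14.8 kcal/mol at B3LYP-D3(BJ)/def2-SVP: within that allowance; taken as it is, the barrier at B3LYP/def2-SVP misses that at B3LYP-D3(BJ)/def2-SVP by 0.9 kcal/mol; this step is one of the 120 steps counted.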